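`C[C:3](CCC#N)([CH3:1])[N+:5](C)(C)[O-:9]`

The carbon C3 in `C[C:3](CCC#N)([CH3:1])[N+:5](C)(C)[O-:9]` carries four groups: a plain methyl group, the methyl carbon C1, a two-carbon chain ending in a cyano group, and the nitrogen N5. C1 bears three hydrogens, and H1 is one of them. N5 bears two methyl groups and the oxygen O9, and it has a formal positive charge, while O9 has a formal negative charge. The step as drawn is `C[C:3](CCC#N)([CH3:1])[N+:5](C)(C)[O-:9]>>C[C:3](CCC#N)=[CH2:1].C[N:5](C)[OH:9]`. As drawn, from left to right, this step is a Cope elimination.

The left side is one molecule, an amine oxide with no hydrogen on C3. The right side is two molecules. One is the alkene `[CH2:1]=[C:3](C)CCC#N`, whose methylene end is C1 and whose other alkene carbon, C3, bears the plain methyl group and the cyano chain. The other is the hydroxylamine `C[N:5](C)[OH:9]`, in which N5 is a neutral nitrogen bearing two methyl groups and O9, and O9 bears the former H1. The new bond on the product side is H1-O9, and C1-C3 rises to a double bond. H1-C1 is gone. H1 passes from C1 to O9. C3-N5 is gone as well, which parts the two product molecules.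

One set of geometries, optimised at B3LYP-D3(BJ)/def2-SVP, serves both levels; reaction energies are differences between the separate, relaxed molecules of the two sides; the comparison is of electronic energies in the gas phase. At B3LYP/def2-SVP this step's reaction energy is -4.2 kcal/mol; at B3LYP-D3(BJ)/def2-SVP it is 5.6 kcal/mol: a shift of +9.8 kcal/mol; so the reaction energy changes sign with the level. Among the 81 steps counted for this class, the shift has its median at +8.3 kcal/mol; +6.8 kcal/mol to +10.5 kcal/mol holds eight of ten; not among those counted, this step lies inside that span. On a further step of the class, the reaction energy at B3LYP-D3(BJ)/def2-SVP is estimated as the one at B3LYP/def2-SVP plus 8.3 kcal/mol, usually to within 2.2 kcal/mol, that span's farthest reach from its median; that margin is on the change of level alone. This step by the rule: -4.2 kcal/mol plus 8.3 kcal/mol comes to 4.1 kcal/mol; at B3LYP-D3(BJ)/def2-SVP the calculation gives 5.6 kcal/mol, 1.5 kcal/mol away, inside the margin; if the 8.3 kcal/mol is left out, the gap comes to 9.8 kcal/mol.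

How often such an estimate holds was counted on some computed cases of the class; for further cases it may hold less often.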